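`C/[N:8]=[N+:1](\C)[N-:4]c1ccc(Br)cc1.Cl[C:9]#[CH:5]>>C[N:8]1[N:1](C)[N:4](c2ccc(Br)cc2)[CH:5]=[C:9]1Cl`

`C/[N:8]=[N+:1](\C)[N-:4]c1c(F)c(F)c(F)c(F)c1F.Cl[C:9]#[CH:5]>>C[N:8]1[N:1](C)[N:4](c2c(F)c(F)c(F)c(F)c2F)[CH:5]=[C:9]1Cl`

The two reactions shown share their class: either one, taken from left to right as drawn, is a 1,3-dipolar cycloaddition of an azimine to an alkyne.

One group differs, and it is the one on N4: a 4-bromophenyl ring in the 4-bromophenyl member, a pentafluorophenyl ring in the pentafluorophenyl member. Left-hand side, in each case: an open chain of three nitrogens, N8, N1 and N4, plus a small alkyne. N8 carries a methyl group and is double-bonded to N1. N1 carries the second methyl group and a formal positive charge. N4 carries the formal negative charge and the aryl ring. In the alkyne, C9 bears chlorine, C5 bears hydrogen, and C9-C5 is a triple bond. Right-hand side, in each case: one neutral molecule, a five-membered ring running N8, N1, N4, C5, C9. Two bonds are new, the same two in each member: N8-C9 and N4-C5. N8-N1 drops to a single bond, C9-C5 is now a double bond, and the formal charges on N1 and N4 are gone. No link between two atoms is lost outright. Mind where the changed group sits: directly on N4, an atom with a new bond, on the left-hand side and the right-hand side alike. In the 4-bromophenyl ring the bromine stands opposite the carbon bound to N4; in the pentafluorophenyl ring, fluorine stands on each of the five other carbons.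

Lower means further towards the negative; at 1.0 kcal/mol or less apart, two reaction energies are too close to call; the four reaction energies are electronic energies, computed for the gas phase; right-hand side less left-hand side, taken between the separate, relaxed molecules of the two sides: that is either member's reaction energy; the four numbers rest on the structures optimised at B3LYP-D3(BJ)/def2-SVP.

For the reaction energy at M06-2X/def2-TZVP the calculation returns -68.0 kcal/mol for the 4-bromophenyl member and -55.0 kcal/mol for the pentafluorophenyl member; the difference comes to 13.0 kcal/mol, and the lower value belongs to the 4-bromophenyl member.

At ωB97M-V/def2-TZVP the 4-bromophenyl member shows a reaction energy of -71.5 kcal/mol, the pentafluorophenyl member one of -58.2 kcal/mol: the 4-bromophenyl member is lower in reaction energy by 13.3 kcal/mol.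

Subtracting the 4-bromophenyl member's reaction energy from the pentafluorophenyl member's gives the energy of a formal exchange: the pentafluorophenyl member's reaction forwards, the 4-bromophenyl member's backwards.

Putting ωB97M-V/def2-TZVP in place of M06-2X/def2-TZVP shifts the 4-bromophenyl member's reaction energy by -3.5 kcal/mol and the pentafluorophenyl member's by -3.2 kcal/mol; the difference between the two changes by 0.3 kcal/mol, from +13.0 kcal/mol to +13.3 kcal/mol.

The count for this class covers 570 pairs built from 377 reactions: one reaction energy shifts by 2.8 kcal/mol and a pair's difference by 0.3 kcal/mol (median sizes); in eight pairs out of ten the difference changes by 0.7 kcal/mol at most; for the 473 pairs that can be ranked at M06-2X/def2-TZVP, the ranking at ωB97M-V/def2-TZVP is the same in 444, reversed in none and too close to call in 29; that count includes this pair.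

Looking ahead to the next pair of this class, the difference at ωB97M-V/def2-TZVP can be put equal to the one at M06-2X/def2-TZVP, a rule that is off by 0.7 kcal/mol or less eight times out of ten; in 444 of the 473 ranked pairs the lower member stays the same; one reaction energy alone shifts by 2.8 kcal/mol in the median, at least double the 0.3 kcal/mol of a difference; agreement between the two settings is counted; the accuracy of either level is a separate matter.

In this pair the difference changes by 0.3 kcal/mol, within the rule's 0.7 kcal/mol; and the 4-bromophenyl member keeps the lower reaction energy from M06-2X/def2-TZVP to ωB97M-V/def2-TZVP.

How often such an estimate holds was counted on some computed cases of the class; for further cases it may hold less often.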